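On the drawing `C=[C:7](O)[CH:6](O)[C-:9]=[NH2+:4]>>C=[C:7](O)/[C:9]([NH2:4])=[CH:6]/O`, C7-C9 has to be made and C7-C6 has to be broken. The steps of one class all share one pattern of changing bonds between the same elements; in this step a carbon-carbon bond forms, a carbon-carbon bond breaks, a carbon-carbon single bond becomes a double bond and a carbon-nitrogen double bond becomes a single bond; the members are steps that start from one molecule, taken from a public data set and computed anew. Membership goes by the changing bonds and by which of them share an atom, not by what else the molecule bears; the largest member has 10 non-hydrogen atoms.

Read the reactant from the left. A methylene end is double-bonded to C7, and C7 also carries a hydroxyl group and the bond to C6. C6 carries one hydrogen, a second hydroxyl group and the bond to C9. C9 is the odd atom of the drawing: it has a formal negative charge and a double bond to N4, and N4 has two hydrogens and a formal positive charge, so the molecule as a whole is neutral. The job is a shift of one carbon: C7, with its methylene end and hydroxyl group, moves from C6 over to the neighbouring C9. At the saddle point C7, C6 and C9 form a three-membered ring, and N4 lies outside it. C9-N4 drops to a single bond and C9-C6 rises to a double bond. In the product, C9 bears C7 and an amino group at N4, C6 bears its hydroxyl group and one hydrogen on the new double bond, and the two formal charges are gone.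

Counted from the minimum at the reactant end of the path: electronic energies, gas phase, geometries from B3LYP-D3(BJ)/def2-SVP throughout. Between M06-2X/def2-TZVP and ωB97M-V/def2-TZVP this step's barrier moves by +2.2 kcal/mol: from 27.4 kcal/mol to 29.6 kcal/mol. That move has a median of +2.1 kcal/mol in its class (137 steps computed alike) and runs from +1.2 kcal/mol to +2.8 kcal/mol in eight of ten: this step lies inside that span. Take the barrier at M06-2X/def2-TZVP of a next step computed alike and add the median of its class; the barrier at ωB97M-V/def2-TZVP should lie within 0.9 kcal/mol of that: eight of ten or more of the counted steps lay inside. Taken as it is, this step's barrier at M06-2X/def2-TZVP misses the one at ωB97M-V/def2-TZVP by 2.2 kcal/mol; adding the median gives 29.5 kcal/mol and leaves 0.1 kcal/mol: within the allowance. This step belongs to the 137 steps counted.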